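The bonds to be made in `FC(F)(F)/[CH:4]=[CH:2]/CCC/[CH:3]=[CH:6]/[CH:8]=[CH:1]/Cl>>FC(F)(F)[C@@H:4]1[C@H:2]2CCC[C@H:3]2[CH:6]=[CH:8][C@H:1]1Cl` are C3-C2 and C1-C4. As drawn, from left to right, this step is an intramolecular Diels-Alder reaction.

Read from the left, the chain opens with a trifluoromethyl group on C4, and C4 is double-bonded to C2. Three methylene groups then lead from C2 to C3. C3 is double-bonded to C6, C6 is singly bonded to C8, and C8 is double-bonded to C1, which bears the chlorine atom. No pair of bonded atoms comes apart in the drawing: what has to give way is double-bond character. C2-C4, C3-C6 and C8-C1 each drop to a single bond, and C6-C8 rises to a double bond.

The product as drawn has a five-membered ring fused to a six-membered ring, and the six-membered ring holds one carbon-carbon double bond. C3-C2 closes the ring that holds the three methylene carbons, and C1-C4 closes the ring that holds C6 and C8. C2 and C3 are the two atoms that the rings share; the chlorine atom and the trifluoromethyl group stand on neighbouring ring atoms, C1 and C4.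

What remains open is what the calculation can say about the path between these two structures. The setting, unless another is named: electronic energy, B3LYP-D3(BJ)/def2-SVP, the gas phase, with a barrier measured from the minimum at the reactant end of the path. Bond orders are Wiberg bond orders in the IAO basis.

The atoms to watch are the pairs C3 and C2, C1 and C4. For these pairs, the point at 26% of the stretch of the path in which the bonds change has an electronic energy at B3LYP-D3(BJ)/def2-SVP in the gas phase of 17.5 kcal/mol above the minimum at the reactant end of the path, with 2.41 Å for C3-C2 (bond order 0.15), 2.53 Å for C1-C4 (0.13).

Where does the transition state lie? The transition state is reached at 46% of the stretch of the path in which the bonds change. How high is it? The calculation gives a barrier of 21.3 kcal/mol in electronic energy above the minimum at the reactant end of the path at B3LYP-D3(BJ)/def2-SVP in the gas phase. Beside that barrier stands a barrier of 26.2 kcal/mol in electronic energy above the minimum at the reactant end of the path at ωB97M-V/def2-TZVP//B3LYP-D3(BJ)/def2-SVP in the gas phase. The path has a single stage.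

How far have the two forming bonds come at the transition state? At the transition state the two forming bonds stand, on average, at 36% of their change in bond order; under 40% counts as early and over 60% as late, so it is early; the per cent of the stretch measures something else, the place on the way. The ring fusion at the transition state is cis.

Then, for C3-C2 and C1-C4 once more, the point at 96% of the stretch of the path in which the bonds change has an electronic energy at B3LYP-D3(BJ)/def2-SVP in the gas phase of 14.1 kcal/mol below the minimum at the reactant end of the path, with 1.64 Å for C3-C2 (bond order 0.93), 1.75 Å for C1-C4 (0.90). From the point at 96% of that stretch the energy has 20.3 kcal/mol yet to fall to the minimum at the product end of the path. The calculation puts the whole step at a reaction energy that comes to -34.4 kcal/mol in electronic energy between the minima at the two ends of the path at B3LYP-D3(BJ)/def2-SVP in the gas phase.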